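`O=[C:4]=[CH:7]F.COC(=O)OC[CH:9]=[O:8]>>COC(=O)OC[C@@H:9]1[C@H:7](F)[C:4](=O)[O:8]1`

`O=[C:4]=[CH:7]c1cccs1.COC(=O)OC[CH:9]=[O:8]>>COC(=O)OC[C@@H:9]1[C@H:7](c2cccs2)[C:4](=O)[O:8]1`

The pair shown is made of two reactions of a single class: each time, from left to right as drawn, a [2+2] cycloaddition of a ketene with a carbonyl compound to a beta-lactone.

Notes for later: the single change is the group on C7, a fluorine atom in the fluoro member and a 2-thienyl group in the 2-thienyl member. Left-hand side of each member: a ketene plus an aldehyde. In the ketene, C4 is the middle carbon, double-bonded to its own oxygen and to C7, and C7 carries one hydrogen and the varied group. In the aldehyde, C9 is double-bonded to O8 and carries one hydrogen and a methylene, which links through oxygen to a methyl carbonate group. Right-hand side of each member: one molecule, a beta-lactone with a four-membered ring. The ring runs from C4 to C7, on to C9, on to O8 and back to C4, with the ketene's oxygen as a carbonyl oxygen on C4. Two bonds form, C7-C9 and C4-O8. C7-C4 drops to a single bond, and C9-O8 drops to a single bond. On the left, the varied group sits directly on C7, an atom whose bonds change. On the right, it sits on that same atom, now a ring carbon bonded to both C4 and C9. The fluorine atom is bonded straight to C7. The 2-thienyl group is a five-membered ring of four carbons and one sulfur. Its bond to C7 starts from the carbon next to the sulfur.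

The reaction energies compared are electronic ones, for the gas phase; the same structures, those optimised at B3LYP-D3(BJ)/def2-SVP, are used at both levels; lower means further towards the negative; at 1.0 kcal/mol or less apart, two reaction energies are too close to call; one definition serves both members: right-hand side less left-hand side, taken between the separate, relaxed molecules of the two sides.

The fluoro member's reaction energy at B3LYP/def2-SVP amounts to -41.1 kcal/mol, the 2-thienyl member's to -24.2 kcal/mol; the difference comes to 16.9 kcal/mol, and the lower value belongs to the fluoro member.

The fluoro member has a reaction energy of -44.8 kcal/mol at B3LYP-D3(BJ)/def2-SVP, the 2-thienyl member one of -33.8 kcal/mol, so that the fluoro member lies 11.0 kcal/mol lower.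

Subtracting the fluoro member's reaction energy from the 2-thienyl member's gives the energy of a formal exchange: the 2-thienyl member's reaction forwards, the fluoro member's backwards.

The fluoro member's reaction energy shifts by -3.7 kcal/mol between B3LYP/def2-SVP and B3LYP-D3(BJ)/def2-SVP; the 2-thienyl member's shifts by -9.6 kcal/mol: the difference goes from +16.9 kcal/mol to +11.0 kcal/mol, a change of 5.9 kcal/mol.

For 461 counted pairs from 357 reactions of the class, 0.9 kcal/mol is the median size of a difference's change, 5.4 kcal/mol that of a reaction energy's shift; in eight pairs out of ten the change is 1.5 kcal/mol or less; of 396 pairs with a lower member at B3LYP/def2-SVP, that member is still the lower at B3LYP-D3(BJ)/def2-SVP in 379, the other one in none, and the call is too close in 17; the pairs counted for the class include this pair.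

For one more pair from the class, no correction is applied: the difference at B3LYP/def2-SVP is taken over at B3LYP-D3(BJ)/def2-SVP, and eight times out of ten that misses by 1.5 kcal/mol or less; of the 396 ranked pairs the ranking survives in 379; one reaction energy alone shifts by 5.4 kcal/mol in the median, at least double the 0.9 kcal/mol of a difference; the 1.5 kcal/mol reflects how the differences scatter, not how accurate either level is.

In this pair the difference changes by 5.9 kcal/mol, outside the rule's 1.5 kcal/mol; and the fluoro member keeps the lower reaction energy from B3LYP/def2-SVP to B3LYP-D3(BJ)/def2-SVP.

How often such an estimate holds was counted on some computed cases of the class; for further cases it may hold less often.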